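`F[C:5]F.Fc1cc(F)cc([C:3]#[C:8]C(F)(F)F)c1`

Which of the bonds C5-C3, C5-C8 and C3-C8 have to be made or broken in `F[C:5]F.Fc1cc(F)cc([C:3]#[C:8]C(F)(F)F)c1>>Fc1cc(F)cc([C:3]2=[C:8](C(F)(F)F)[C:5]2(F)F)c1`?

The step drawn here, read from left to right, is an addition of a singlet carbene to an alkyne (a cyclopropene forms).

Two bonds have to be made, C5-C3 and C5-C8, and the drawing shows none broken outright. Both new bonds end at C5, the one carbon of the left-hand reactant, difluorocarbene, `F[C:5]F`. In that molecule C5 carries two fluorine atoms and nothing else, and the drawing gives it only these two bonds and no formal charge.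

The other reactant, `Fc1cc(F)cc([C:3]#[C:8]C(F)(F)F)c1`, is an internal alkyne whose triple bond joins C3 to C8. C3 bears a phenyl ring with a fluorine atom at each of the two positions meta to C3. C8 bears a trifluoromethyl group. The substituents on the two alkyne carbons differ, and C5 bonds to both of these carbons.

The product, `Fc1cc(F)cc([C:3]2=[C:8](C(F)(F)F)[C:5]2(F)F)c1`, is one molecule that holds every atom of both reactants. Its three-membered ring consists of C3, C8 and C5. C3-C8, triple in the alkyne, is drawn as a double bond in this ring. C5 is the saturated ring atom: as drawn it has four bonds, two to fluorine and two to the ring carbons. Both fluorine atoms stand on that one ring carbon, across the ring from the double bond.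

The geometries come from B3LYP-D3(BJ)/def2-SVP and stay the same at both levels; electronic energies in the gas phase are used throughout; each reaction energy is taken between the separate, relaxed molecules of the two sides.

The reaction energy of this step is -54.4 kcal/mol at B3LYP/def2-SVP, -58.3 kcal/mol at B3LYP-D3(BJ)/def2-SVP: a shift of -3.9 kcal/mol.

Within the class, over 239 counted steps, the median shift is -4.7 kcal/mol and eight of ten fall between -7.8 kcal/mol and -3.3 kcal/mol; this step, one of those counted, lies inside that span.

On a further step of the class, the estimate of the reaction energy at B3LYP-D3(BJ)/def2-SVP is the value at B3LYP/def2-SVP less 4.7 kcal/mol; 3.1 kcal/mol is the margin, as far as that span reaches from the median; it is the shift's spread that the margin measures: how near either level comes to the true value is another matter.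

On this step: -54.4 kcal/mol less 4.7 kcal/mol gives -59.1 kcal/mol; the calculation at B3LYP-D3(BJ)/def2-SVP has -58.3 kcal/mol, a gap of 0.8 kcal/mol, inside the margin. B3LYP-D3(BJ)/def2-SVP puts this step's reaction energy too low: on the same geometries ωB97M-V/def2-TZVP gives -51.7 kcal/mol.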